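Look with me at the reactant, `[H]/N=[CH:3]/[O:6][CH:2](N)[NH2:5]`, and read off what sits where. O6 is the bridge of the molecule. On one side it is bonded to C3, which carries the hydrogen H3 and a double bond to an imine nitrogen. On the other side it is bonded to C2, which carries one hydrogen and two amino groups; one of these is N5, and H5 is one of the hydrogens on N5.

Now look at what comes out: `[H]/[N:5]=[CH:2]/N`, `N=[C:3]=[O:6]` and `[H][H]`. Which bonds have to go? C3-H3 breaks, N5-H5 breaks, and C2-O6 breaks. What is made? H3-H5 forms, and the two hydrogens leave as one molecule. C3-O6 rises to a double bond, and C2-N5 rises to a double bond. Follow the atoms round, H3, C3, O6, C2, N5, H5 and back to H3, and you see how the changes link up: at the saddle point the reacting atoms form a ring of six atoms.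

How high is the climb to that saddle point, and how does the number move when you change the level? You need a convention to begin with: the level is B3LYP-D3(BJ)/def2-SVP in the gas phase and the energies are given in electronic energy, unless something else is named; a barrier is counted from the minimum at the reactant end of the path. The saddle point and the minima on both sides of it were optimised at that level, and every other level is a single point on those geometries.

Here are the barriers side by side: on the geometries optimised at B3LYP-D3(BJ)/def2-SVP, the saddle point's and those of the minima on both sides, the barrier in electronic energy above the minimum at the reactant end of the path in the gas phase comes to 34.7 kcal/mol at B3LYP-D3(BJ)/def2-SVP, 35.2 kcal/mol at B3LYP/def2-SVP and 44.3 kcal/mol at ωB97M-V/def2-TZVP.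

And where does the path end in energy? The geometry's own level yields a -3.9 kcal/mol reaction energy in electronic energy between the minima at the two ends of the path at B3LYP-D3(BJ)/def2-SVP in the gas phase. Next you have a -5.5 kcal/mol reaction energy in electronic energy between the minima at the two ends of the path at B3LYP/def2-SVP//B3LYP-D3(BJ)/def2-SVP in the gas phase. The third level returns a 2.1 kcal/mol reaction energy in electronic energy between the minima at the two ends of the path at ωB97M-V/def2-TZVP//B3LYP-D3(BJ)/def2-SVP in the gas phase.

Now back to the barrier, and to the shifts against the geometry's own level, in the same order of levels. What does the second level do? Set against B3LYP-D3(BJ)/def2-SVP, B3LYP/def2-SVP//B3LYP-D3(BJ)/def2-SVP moves the barrier, counted from the minimum at the reactant end of the path, by 0.4 kcal/mol, which counts as about the same, both in electronic energy in the gas phase. And the third? Set against B3LYP-D3(BJ)/def2-SVP, ωB97M-V/def2-TZVP//B3LYP-D3(BJ)/def2-SVP raises the barrier, counted from the minimum at the reactant end of the path, by 9.6 kcal/mol, both in electronic energy in the gas phase.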